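`C[C:9]1=[CH:7][C:3](=O)[C@@:6]1(C)c1cccnc1`

C3-C6 breaks, C3-C7 rises to a double bond, C9-C6 rises to a double bond, and C7-C9 drops to a single bond. Written with its atom labels, the reaction is `C[C:9]1=[CH:7][C:3](=O)[C@@:6]1(C)c1cccnc1>>C/[C:9]([CH:7]=[C:3]=O)=[C:6](\C)c1cccnc1`.

The reactant, `CC1=CC(=O)[C@@]1(C)c1cccnc1`, is a cyclobutenone: a carbocycle of four ring atoms that holds a ketone and one carbon-carbon double bond. In labels it reads `C[C:9]1=[CH:7][C:3](=O)[C@@:6]1(C)c1cccnc1`. Going round the ring from the carbonyl carbon C3, one meets the quaternary carbon C6, then C9, then the methine carbon C7, which is joined back to C3. C3 carries the carbonyl oxygen and no other group. C7 carries one hydrogen, and C9 carries a methyl group. C6 carries a methyl group and a pyridine ring, which is joined to it through the ring position meta to the nitrogen. C6 is also the one stereogenic centre of the reactant, drawn with a defined configuration.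

The product, `C/[C:9]([CH:7]=[C:3]=O)=[C:6](\C)c1cccnc1`, has lost the four-membered ring. Its four former ring carbons now stand in an open chain, in the sequence C3, C7, C9, C6. C3 and its oxygen form the end of a ketene unit, and C7 keeps its hydrogen beside them. C9 keeps its methyl group and links the ketene unit to C6. C6 keeps its methyl group and its pyridine ring, and it is now an alkene carbon, so the stereogenic centre of the reactant is gone. The stereogenic element of the product is the double bond between C9 and C6. As drawn, the two methyl groups stand cis across it, and the pyridine ring stands cis to the ketene-bearing chain. The pyridine ring is drawn the same on both sides of the reaction.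

For this reaction's class there is a card, counted over 45 reactions that we computed ourselves; as drawn, each is an electrocyclic ring opening of a cyclobutenone to a vinylketene, and each has a path that joins its two ends; all of them are computed here along the path that forms the new stereogenic double bond in the (Z) form, start from a cyclobutenone with a group at position 4, and have an aryl or hetaryl group as their varied group. At ωB97M-V/def2-TZVP//B3LYP-D3(BJ)/def2-SVP in the gas phase, all energies are electronic; a barrier counts from the minimum at the reactant end of the path. From 21.7 kcal/mol to 32.7 kcal/mol run the middle eight tenths of the card's barriers; the median of all is 26.0 kcal/mol. How far such an estimate carries, the members show: left out in turn and given the median of the others, they are missed by 3.2 kcal/mol on the mean; for 42% of them the estimate lies within two kcal/mol. Made without this reaction, the estimate is 25.9 kcal/mol. Its calculated barrier is 30.0 kcal/mol. This barrier lies inside the span in which eight of ten of the card's barriers lie. The estimate came out 4.1 kcal/mol too low, a miss larger than the card's mean error of 3.2 kcal/mol. At the saddle point, for C3-C6 eight of ten of the card's reactions have 2.09 Å to 2.17 Å, the card estimates 2.13 Å, and the calculation gives 2.14 Å. The saddle point is late, judged by how far the bond changes have come.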